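`[BH3-:7][NH3+:6].COc1cccc(C[CH:5]=[O:2])c1`

H6-O2 and H7-C5 have to form, and H6-N6 and B7-H7 have to break. You can find all four in the reaction as drawn: `[BH3-:7][NH3+:6].COc1cccc(C[CH:5]=[O:2])c1>>[BH2:7][NH2:6].COc1cccc(C[CH2:5][OH:2])c1`. As drawn, from left to right, this step is a transfer of two hydrogens from an amine borane to a carbonyl group.

Let us take the two molecules in turn. What is the one on the left? It is the amine borane `[BH3-:7][NH3+:6]`: boron B7 and nitrogen N6 joined by one bond, with three hydrogens on each of these atoms. As drawn, B7 carries a formal negative charge and N6 a formal positive charge. Keep your eye on two of the six hydrogens: H7 sits on B7, and H6 sits on N6. The other four stay where they are, two on boron and two on nitrogen.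

And the second molecule? It is `COc1cccc(C[CH:5]=[O:2])c1`, an aldehyde. C5 is the carbonyl carbon, double-bonded to O2, and it bears one hydrogen of its own and a methylene group. That methylene group links C5 to a six-membered benzene ring, and a methoxy group stands on this ring, meta to the chain. O2 is bonded to C5 alone.

Now walk the two hydrogens across. Where does H6 go? H6-N6 breaks and the new bond H6-O2 forms, so O2 ends up as the oxygen of a hydroxyl group. Where does H7 go? B7-H7 breaks and the new bond H7-C5 forms, so C5 now bears two hydrogens. C5-O2 drops to a single bond. That makes two bonds that form and two that break, and you can count them off on your fingers.

What do you have at the end? On one side stands the alcohol `COc1cccc(CCO)c1`, with its methylene group, benzene ring and methoxy group just as they were. On the other side stands `[BH2:7][NH2:6]`, with two hydrogens left on B7, two left on N6, and the formal charges gone. B7-N6 is drawn as a single bond on both sides.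

How far a bond has come means the share that it has made of its change in Wiberg bond order between the path's two ends; energies are electronic, at B3LYP-D3(BJ)/def2-SVP, in the gas phase, counted from the complex of the two partners. The barrier comes to 9.3 kcal/mol, the reaction energy to -18.7 kcal/mol. At the saddle point H6-O2 measures 1.38 Å (bond order 0.29), H7-C5 measures 1.37 Å (bond order 0.44), H6-N6 measures 1.15 Å (bond order 0.60) and B7-H7 measures 1.38 Å (bond order 0.49). On the mean the four forming and breaking bonds have come 39% of their way at the saddle point; the 97 steps of its class computed alike show a median of 38%, eight of ten between 35% and 41%: this step lies inside that span. Up to a reaction energy of -15.3 kcal/mol, their median, these steps make up the more downhill half, with saddle points at a median of 38%; the other half at 39%: within a point of each other: in this class the two halves do not part; this step is of the more downhill half. Three classes computed alike, in the order of their median reaction energies, each with that median and with the median of how far the bonds have come at its saddle points: a Diels-Alder reaction with an alkyne as the dienophile, 78 steps: -54.9 kcal/mol, 29%; this step's class, 97 steps: -15.3 kcal/mol, 38%; a loss of carbon monoxide from a furan-2,3-dione to an alpha-oxoketene, 158 steps: +18.8 kcal/mol, 69%. A next step of this step's class has 3 points to allow for around the class's median: eight of ten or more of its steps keep within that.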